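The forecaster reasoned from `[CH:4]#[N+:5][NH-:3].Clc1cccc(C[C:6]#[CH:2])c1>>Clc1cccc(C[c:6]2[nH:3][n:5][cH:4][cH:2]2)c1` that the two ends of the carbon-nitrogen-nitrogen chain would add across the triple bond. Let us stay with the drawing for a moment and keep every number covered. N5 stands between C4 and N3. C4 carries one hydrogen and a triple bond to N5. N5 bears the formal positive charge, and N3 bears the formal negative charge and one hydrogen. On the other molecule, C2 is the terminal carbon of the triple bond, and C6 carries the methylene that leads to the chlorine-bearing benzene ring. Two bonds form, C4-C2 and N3-C6, and a five-membered ring closes. Walking around that ring on the board, we meet N3, N5, C4, C2 and C6, with the methylene still on C6.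

The step drawn here, read from left to right, is a 1,3-dipolar cycloaddition of a nitrile imine to an alkyne.

Partner A is `[CH:4]#[N+:5][NH-:3]`, which bears N3, C4 and N5, and partner B is `[CH:2]#[C:6]Cc1cccc(Cl)c1`, which bears C2 and C6.

Now we follow the forecaster through the structures. The forecaster reasoned that unsubstituted partner A would be exceptionally reactive. It reasoned that the methylene of partner B would insulate the chlorine-bearing ring from the triple bond. The forecaster expected a low barrier because the new bonds should repay the bending of partner A. It reasoned that C4 would seek the terminal carbon C2 because C4 should have the larger frontier coefficient. The forecaster expected C4-C2 to be the shorter of the two contacts at the transition state and N3-C6 to be the longer one. It reasoned that the step would be strongly exothermic and that the transition state should therefore lie early with both forming bonds still long.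

Now we uncover the calculation, and we start at the saddle point. The optimised structure has a single imaginary frequency of 412i cm-1, and there the reacting atoms form a ring of five atoms. The path has a single stage.

We take the new bonds one at a time. The calculation puts the carbon-carbon contact at a C4-C2 distance of 2.30 Å at the transition state. The forecast of 2.20 Å for C4-C2 turned out 0.10 Å too short, which counts as a hit. Across the ring, the saddle point has an N3-C6 distance of 2.45 Å. The forecast of 2.50 Å for N3-C6 turned out 0.05 Å too long, which counts as a hit. For scale on the board, these contacts close to a C4-C2 distance of 1.42 Å at the product end of the path and an N3-C6 distance of 1.36 Å.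

How far have the bonds come at the saddle point? By bond order is meant the Wiberg bond order in the IAO basis, at B3LYP-D3(BJ)/def2-SVP. The forming bonds appear with C4-C2 with a bond order of 0.25 at the transition state and N3-C6 with a bond order of 0.18. The bonds already in place carry N5-N3 with a bond order of 1.50, C4-N5 with a bond order of 2.12 and C2-C6 with a bond order of 2.63. Next we look at progress, bond by bond: C4-C2 has made 18% of its change in bond order, and N3-C6 has made 14% of its change in bond order. C4-C2 and N3-C6 are about equally far along at the transition state. The motion across the saddle divides as well: C4-C2 makes up 70% of the stretching of the two forming bonds in the imaginary mode, and N3-C6 makes up 30% of the stretching of the two forming bonds in the imaginary mode. The two forming bonds have made 16% of their change in bond order on average at the transition state. As for the place of the saddle point on the path, the blind forecast that the transition state would be early holds: the saddle point is early.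

Now the frontier orbitals of the two molecules go on the board. Partner A has the HOMO of partner A at -6.5 eV at B3LYP-D3(BJ)/def2-SVP, and partner B has the HOMO of partner B at -6.8 eV at B3LYP-D3(BJ)/def2-SVP. Pairing each occupied orbital with the empty orbital across the way, the gap from the HOMO of partner B to the LUMO of partner A at B3LYP-D3(BJ)/def2-SVP, 6.1 eV, is larger than the gap from the HOMO of partner A to the LUMO of partner B at B3LYP-D3(BJ)/def2-SVP, 5.8 eV.

That leaves the energies, which we have kept for the end. Unless something else is named, barriers are counted from the separated molecules and given in electronic energy, in the gas phase, at ωB97M-V/def2-TZVP//B3LYP-D3(BJ)/def2-SVP. For the whole step, from the two molecules to the closed ring, the calculation gives a reaction energy of -112.1 kcal/mol at ωB97M-V/def2-TZVP//B3LYP-D3(BJ)/def2-SVP in the gas phase, in electronic energy, between the separate, relaxed molecules of the two sides.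

What does it cost to bring the two molecules into their shapes at the saddle point? The electronic distortion energy of partner A at B3LYP-D3(BJ)/def2-SVP in the gas phase, 10.6 kcal/mol, is larger than that of partner B, 5.5 kcal/mol. Bringing in the attraction between them completes the account: the 10.6 kcal/mol of electronic energy to distort partner A, the 5.5 kcal/mol of electronic energy to distort partner B and the electronic interaction energy of -11.8 kcal/mol between them add up to the barrier of 4.3 kcal/mol in electronic energy above the separated molecules at B3LYP-D3(BJ)/def2-SVP in the gas phase.

One last column goes on the board, with the methods side by side. Across these methods, with the saddle point and the minima on both sides kept as optimised at B3LYP-D3(BJ)/def2-SVP, the barrier in electronic energy above the separated molecules in the gas phase comes to 4.3 kcal/mol at B3LYP-D3(BJ)/def2-SVP, 9.0 kcal/mol at B3LYP/6-31G(d), 6.8 kcal/mol at B3LYP-D3(BJ)/def2-TZVP, 9.6 kcal/mol at ωB97X-D/def2-TZVP and 7.7 kcal/mol at ωB97M-V/def2-TZVP. The blind forecast of 10.0 kcal/mol for the barrier in electronic energy above the separated molecules at ωB97M-V/def2-TZVP//B3LYP-D3(BJ)/def2-SVP in the gas phase turned out 2.3 kcal/mol too high.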